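How far along its path does the saddle point of the step `O=[N+]([O-])[c:5]1cc[c:6]([O:1][CH2:3][CH:10]=[CH2:4])[cH:11][cH:9]1>>O=[N+]([O-])[C:5]1=[CH:9][C@@H:11]([CH2:4][CH:10]=[CH2:3])[C:6](=[O:1])C=C1` lie, and where does that stand among the steps of its class?

C11-C4 has to be made and O1-C3 has to be broken: one new carbon-carbon bond between a ring carbon and the terminal carbon of the allyl chain, and the loss of the carbon-oxygen bond that holds that chain on the oxygen. As drawn, from left to right, this step is a Claisen-type [3,3]-sigmatropic rearrangement of an allyl vinyl or allyl aryl ether, sulfide or amine.

The reactant is a benzene ring with two groups para to each other. C6 bears O1, and O1 bears the allyl chain, which runs from the methylene carbon C3 through C10 to the terminal methylene carbon C4, with the double bond between C10 and C4. C5 bears the nitro group. C11 is a ring carbon next to C6 and carries a hydrogen. C9 stands between C11 and C5 and carries a hydrogen too, which places the nitro group on the ring neighbour of C9. The other ring carbon next to C6 is unlabelled and also bears a hydrogen. The chain carries no substituent on C3, C10 or C4.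

Besides the two bonds named above, six bonds between labelled atoms change their order, counting those that start out aromatic. C6-O1 rises to a double bond, and C11-C6 drops to a single bond. C3-C10 rises to a double bond, and C10-C4 drops to a single bond. In the ring, C11-C9 drops to a single bond and C9-C5 rises to a double bond. The product is an isomer of the reactant, a cyclohexadienone: C6 is now the carbonyl carbon, and C11 is a saturated ring carbon and a stereocentre, bearing its hydrogen and the allyl chain, which is now attached through C4 and ends in the methylene carbon C3. C5 keeps the nitro group and stands in the double bond to C9. At the saddle point O1, C3, C10, C4, C11 and C6 form a six-membered ring of boat shape, and C11-C9 and C9-C5 lie outside that ring.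

Energies are electronic, at B3LYP-D3(BJ)/def2-SVP in the gas phase, counted from the minimum at the reactant end of the path; how far a bond has come means the share made of its change in Wiberg bond order between the path's two ends. 38.3 kcal/mol up to the saddle point, +15.1 kcal/mol from end to end of the path. The saddle point in numbers: C11-C4 2.26 Å (bond order 0.34) and O1-C3 2.25 Å (bond order 0.22). There the two forming and breaking bonds have come 57% of their way on the mean; in its class, 2,117 steps computed alike, the median is 44% and eight of ten lie between 37% and 54%: this step lies over the upper end of that span. Halved at the median of their reaction energies, -16.3 kcal/mol, these steps show a median of 41% at the saddle points of the more downhill half and of 46% in the other half: in this class the bonds have come less far at the saddle points of the more downhill steps; this step is of the less downhill half. Over 87 classes computed alike the classes' saddle points lie at a median of 27% in the most downhill third of the classes, by their median reaction energies (-107.9 kcal/mol to -31.5 kcal/mol), of 39% in the middle third and of 51% in the third at the uphill end (-9.5 kcal/mol to +39.7 kcal/mol); this step's class, at -16.3 kcal/mol, stands in the middle third; for related steps textbooks know this direction, the more downhill the earlier the saddle point, as the Hammond postulate. On a next step of this step's class allow for 10 points to either side of the class's median: eight of ten or more of its steps lie within that; less far the more downhill that next step is.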